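In the drawn reaction, `O=[N+]([O-])c1ccc(/[CH:3]=[CH:4]/[CH2:2][B:5]2OCCO2)cc1>>O=[N+]([O-])c1ccc([C@@H:3]([CH:4]=[CH2:2])[B:5]2OCCO2)cc1`, a para-nitrophenyl ring sits directly on C3, and a boron atom, B5, sits on the methylene carbon C2. As drawn, from left to right, this step is a 1,3-borotropic shift of an allylboron compound.

C3 carries one hydrogen besides the aryl ring and is joined by a double bond, drawn trans, to C4. C4 carries one hydrogen and links that double bond to C2, which carries two hydrogens. The three carbons C3, C4 and C2 make up the allyl unit, with the aryl ring on one terminus and boron on the other. Two oxygen atoms complete the substitution at B5, and the boron is three-coordinate as drawn. Those oxygens belong to a five-membered ring closed by two methylene carbons. The nitro group stands on the ring carbon opposite the one that bears C3, with a formal positive charge on nitrogen and a formal negative charge on one oxygen, and the molecule is neutral overall. Reactant and product are isomers, with one molecule on each side of the arrow.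

B5-C3 forms and B5-C2 breaks. C2-C4 rises to a double bond, and C4-C3 drops to a single bond. The aryl ring, the nitro group and the boron-containing ring stay intact as drawn, and each of the three allyl carbons keeps its count of hydrogens. C2 is now the methylene end of a terminal alkene. C3 now bears hydrogen, the aryl ring, B5 and C4, four different groups, and is a stereocentre drawn with one configuration.

Barriers from the reactant at its lowest located minimum, in electronic energy, in the gas phase, on geometries optimised at B3LYP-D3(BJ)/def2-SVP. This step's barrier is 41.6 kcal/mol at B3LYP-D3(BJ)/def2-SVP and 40.4 kcal/mol at ωB97M-V/def2-TZVP: it moves by -1.2 kcal/mol. Of its class 49 steps are computed alike: for them that move has a median of -1.6 kcal/mol, and eight of ten lie between -2.9 kcal/mol and -0.7 kcal/mol: this step lies inside that span. Add the class's median to a barrier at B3LYP-D3(BJ)/def2-SVP: in eight of ten or more of these steps the sum lay within 1.3 kcal/mol of the barrier at ωB97M-V/def2-TZVP; on a next step of the class allow for as much. For this step the sum is 40.0 kcal/mol and the barrier at ωB97M-V/def2-TZVP 40.4 kcal/mol: 0.4 kcal/mol apart, within the allowance; without the median added the miss is 1.2 kcal/mol; this step is one of the 49 steps counted.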